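In `N#CC[N:1]=[N+:8]=[N-:2].C/[CH:9]=[CH:6]/CO>>C[C@@H:9]1[N:2]=[N:8][N:1](CC#N)[C@H:6]1CO`, the bonds to be made are N1-C6 and N2-C9, and the bonds that have to yield are N1-N8 and C6-C9, both double as drawn in the reactants.

As drawn, from left to right, this step is a 1,3-dipolar cycloaddition of an azide to an alkene.

The azide `N#CC[N:1]=[N+:8]=[N-:2]` is a chain of three nitrogen atoms, N1, N8 and N2, with a formal positive charge on the central atom N8 and a formal negative charge on the end atom N2. N1 carries a cyanomethyl group: a methylene carbon stands directly on N1, and the cyano group stands on that methylene carbon. N2 carries no substituent. The alkene `C/[CH:9]=[CH:6]/CO` has its double bond between C6 and C9, and each of these two carbons bears one hydrogen. C9 carries a methyl group. C6 carries a hydroxymethyl group, whose oxygen stands two bonds away from C6. The two substituents are drawn trans across the double bond.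

The new bonds pair the atoms in one definite way: N1, with its cyanomethyl group, joins C6, with its hydroxymethyl group, and N2 joins C9, with its methyl group. In the product `C[C@@H:9]1[N:2]=[N:8][N:1](CC#N)[C@H:6]1CO`, the two new bonds close a five-membered ring of N1, N8, N2, C9 and C6. N1-N8 drops to a single bond, and C6-C9 drops to a single bond. N8-N2 is drawn as a double bond on both sides of the arrow, and the product carries no formal charges. N1 now has three neighbours: N8, C6 and the methylene carbon of the cyanomethyl group. C6 and C9 are neighbours in the ring and are drawn as stereocentres, each with its one hydrogen and its original substituent. The cyano group and the hydroxyl group are drawn the same on both sides.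

At the saddle point, the reacting atoms N1, N8, N2, C9 and C6 form a ring of five atoms. The path was followed from that saddle point down to both ends.

Counted from the complex of the two partners, the energies are electronic, at B3LYP-D3(BJ)/def2-SVP in the gas phase; how far a bond has come is measured by the share made of its change in Wiberg bond order from end to end of the path. 19.7 kcal/mol is the barrier, -23.9 kcal/mol the reaction energy. The saddle point has N1-C6 at 2.19 Å (bond order 0.29) and N2-C9 at 2.15 Å (bond order 0.35). At the saddle point the two forming bonds have come 33% of their way on the mean; its class, 434 steps computed alike, has a median of 35%, with eight of ten from 26% to 39%: this step lies inside that span. Cut in two at their median reaction energy, -21.0 kcal/mol, these steps part so: the more downhill half has its saddle points at a median of 34%, the other half at 37%: in this class the bonds have come less far at the saddle points of the more downhill steps; this step is of the more downhill half. Taken class by class, 87 classes computed alike: the classes' saddle points lie at a median of 27% in the third with the most downhill median reaction energies (-107.9 kcal/mol to -31.5 kcal/mol), 39% in the middle third, 51% in the third at the uphill end (-9.5 kcal/mol to +39.7 kcal/mol); this step's class, at -21.0 kcal/mol, belongs to the middle third; for related steps textbooks know this direction, the more downhill the earlier the saddle point, as the Hammond postulate. A next step of this step's class has 9 points to allow for around the class's median: eight of ten or more of its steps keep within that; less far the more downhill that next step is.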